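Student: What does it take for the radical carbon in this reaction to close its ring: `c1([c:7]c(Cl)cc(c1Cl)C(c1ccccc1)=O)N(C[CH:5]=[CH2:8])C(c1cc(Br)cc(c1O)Br)=O>>C1N(c2[c:7](c(cc(c2Cl)C(c2ccccc2)=O)Cl)[CH2:8][CH:5]1)C(c1c(c(cc(Br)c1)Br)O)=O`?

Tutor: Begin with the bonds. C8-C7 has to form, and C8-C5 becomes single; as drawn, no bond breaks. In kind, the step is a closure of a six-membered ring by an aryl radical onto an allyl group.

Now look at what sits around those atoms. C7 is the radical carbon of the aryl ring, with the nitrogen-bearing ring carbon on one side and a chlorine-bearing ring carbon on the other. That nitrogen carries the allyl group through a methylene attached to C5, and C8 is the terminal methylene of the drawn double bond. The nitrogen also bears an acyl group whose ring holds two bromines and a hydroxyl group. A benzoyl group stands on the aryl ring as well. In the product, the unpaired electron is drawn on C5.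

So two questions are open. How far apart are C7 and C8 in the transition structure? And how does C8-C5 there compare with the same bond on either side?

The transition state shows a C8-C7 separation of 2.40 Å in the transition state and a C8-C5 distance of 1.34 Å in the transition state. On the reactant side, the structure has a C8-C5 length of 1.32 Å at the start of the path. On the product side, the structure has C8-C5 of length 1.49 Å at the product end and a C8-C7 distance of 1.51 Å at the product end of the path.

Next come the energies: how high is the barrier, and where does the step finish? For these, the zero is the path's first minimum, with gas-phase electronic energy. Behind the energies and coordinates stands the neural network potential OrbMol v2. The computation shows a barrier of 1.8 kcal/mol. For the ring closure as a whole, it finds a reaction energy of -42.1 kcal/mol, from start to end of the path. One starting conformer stands behind the barrier. The potential mimics ωB97M-V with def2-TZVPD.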